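The two bonds to be made in `CC(=O)/[C:7](C)=[S+:5]/[O-:9].FC(F)(F)OC[C:3]#[CH:4]>>CC(=O)[C@@:7]1(C)[S:5][O:9][CH:4]=[C:3]1COC(F)(F)F` are C7-C3 and O9-C4. The drawing breaks no bond outright: C7-S5 drops to a single bond, and C3-C4 goes from a triple bond to a double bond. The step drawn here, read from left to right, is a 1,3-dipolar cycloaddition of a sulfine (a thiocarbonyl oxide) to an alkyne. This sulfine has two forms, and this step starts from the one with the larger group on carbon across from the oxygen; its barrier and reaction energy count from that form alone.

On the left, C7 carries a methyl group and an acetyl group and is double-bonded to S5. S5 bears the formal positive charge, and O9, attached to S5 alone, bears the formal negative charge. In the alkyne, C4 is the terminal carbon and carries the hydrogen, while C3 is the internal carbon and carries a methylene group with the trifluoromethoxy substituent. Both new bonds end at the alkyne: C3 is joined to C7, and C4 is joined to O9. On the right stands a five-membered ring that runs C7, S5, O9, C4, C3 and back to C7. C7 is now a carbon with four single bonds, to the methyl group, the acetyl group, S5 and C3. O9 is bound to S5 and C4, C4 keeps its hydrogen, and the formal charges on S5 and O9 are gone. The carbonyl group of the acetyl substituent is drawn alike on both sides.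

In this account, unless something else is named, barriers are counted from the complex of the two partners and given in electronic energy, in the gas phase, at B3LYP-D3(BJ)/def2-SVP. For the two new bonds, bond orders are Wiberg bond orders in the IAO basis. On the climb, the atoms to look at are C7, C3, O9 and C4: at 25% of the stretch of the path in which the bonds change, the electronic energy at B3LYP-D3(BJ)/def2-SVP in the gas phase is 17.8 kcal/mol above the complex of the two partners, with C7-C3 at 2.46 Å (bond order 0.15), O9-C4 at 2.20 Å (0.20).

Where does the transition state lie? The transition state lies at 38% of the stretch of the path in which the bonds change. How high is it? The transition state stands at a barrier of 19.8 kcal/mol at B3LYP-D3(BJ)/def2-SVP in the gas phase, in electronic energy, above the complex of the two partners. Beside it stands a barrier of 27.8 kcal/mol at ωB97M-V/def2-TZVP//B3LYP-D3(BJ)/def2-SVP in the gas phase, in electronic energy, above the complex of the two partners. How far have the bond changes come at that saddle point? Judged by how far the bond changes have come at the transition state, 31% on average (under 40% early, over 60% late), the transition state is early; the per cent of the stretch says where it lies on the way, which is another measure. The path has a single stage.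

On the descent, C7, C3, O9 and C4 are again the atoms to look at: at 74% of the stretch of the path in which the bonds change, the electronic energy at B3LYP-D3(BJ)/def2-SVP in the gas phase is 8.9 kcal/mol below the complex of the two partners, with C7-C3 at 1.94 Å (bond order 0.75), O9-C4 at 1.58 Å (0.90). At that point, the point at 74% of that stretch is not the path's end: its energy stands 46.0 kcal/mol above the minimum at the product end of the path. The calculation gives a -54.9 kcal/mol reaction energy at B3LYP-D3(BJ)/def2-SVP in the gas phase, in electronic energy, between the minima at the two ends of the path. Oxidised sulfur needs a larger basis than def2-SVP. This step's reaction energy is better taken from ωB97M-V/def2-TZVP, which on the same geometries gives -46.2 kcal/mol.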